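`CO[C:1](=[O:7])[N-:3][N+:6]#[C:8]C1OCCO1`

The question is how high the barrier of the step below is, and how its quoted value depends on the kind of energy chosen.

The bond that has to be made is C8-O7, in this reaction: `CO[C:1](=[O:7])[N-:3][N+:6]#[C:8]C1OCCO1>>CO[c:1]1[o:7][c:8](C2OCCO2)[n:6][n:3]1`. No bond has to break outright. C1-O7 drops to a single bond, N3-C1 rises to a double bond, and the triple bond C8-N6 becomes a double bond. The starting molecule carries a formal minus charge on N3 and a formal plus charge on N6, and both charges are gone from the drawn product. A methoxy group stands on C1, and C8 bears a ring of its own with two oxygens. The product has gained a five-membered ring made of two nitrogens, one oxygen and two carbons.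

The step drawn here, read from left to right, is a ring closure of an N-acyl nitrile imine to a 1,3,4-oxadiazole. The ring closes through the carbonyl oxygen of the alkoxycarbonyl group on nitrogen, not through that group's alkoxy oxygen.

Two questions are open. How high does the path climb between the open chain and the ring? And how far does that height move from one kind of energy to the next?

Throughout, unless something else is named, an energy here is an electronic energy at ωB97M-V/def2-TZVP on geometries from B3LYP-D3(BJ)/def2-SVP in the gas phase and a barrier is counted from the reactant at its lowest located minimum. For the ring closure, the calculation arrives at an 8.7 kcal/mol barrier at ωB97M-V/def2-TZVP//B3LYP-D3(BJ)/def2-SVP in the gas phase, in electronic energy, above the reactant at its lowest located minimum.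

Now the kinds of energy in turn, starting from this bare electronic value. Zero-point energy is the vibrational energy that a molecule retains even in its vibrational ground state. With this term included, the step has an 8.2 kcal/mol barrier at ωB97M-V/def2-TZVP//B3LYP-D3(BJ)/def2-SVP in the gas phase, in electronic energy with zero-point energy, above the reactant at its lowest located minimum. Going from electronic energy to electronic energy with zero-point energy at B3LYP-D3(BJ)/def2-SVP in the gas phase moves the barrier, counted from the reactant at its lowest located minimum, by 0.5 kcal/mol: the two values count as about the same.

The next kind is enthalpy. Here the step shows a 7.6 kcal/mol barrier at ωB97M-V/def2-TZVP//B3LYP-D3(BJ)/def2-SVP in the gas phase, in enthalpy, above the reactant at its lowest located minimum. Going from electronic energy to enthalpy at B3LYP-D3(BJ)/def2-SVP in the gas phase lowers the barrier, counted from the reactant at its lowest located minimum, by 1.1 kcal/mol.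

Free energy comes next, starting with the plain harmonic treatment. This treatment yields a 9.2 kcal/mol barrier at ωB97M-V/def2-TZVP//B3LYP-D3(BJ)/def2-SVP in the gas phase, in free energy (harmonic, 1 atm), above the reactant at its lowest located minimum. Going from electronic energy to free energy (harmonic, 1 atm) at B3LYP-D3(BJ)/def2-SVP in the gas phase moves the barrier, counted from the reactant at its lowest located minimum, by 0.5 kcal/mol: the two values count as about the same.

The low modes are a further choice within free energy. Handling them after Grimme, the calculation reaches an 8.9 kcal/mol barrier at ωB97M-V/def2-TZVP//B3LYP-D3(BJ)/def2-SVP in the gas phase, in free energy (low modes after Grimme, 1 atm), above the reactant at its lowest located minimum.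

The last choice is the standard state. On the molar standard state, the harmonic treatment has a 9.2 kcal/mol barrier at ωB97M-V/def2-TZVP//B3LYP-D3(BJ)/def2-SVP in the gas phase, in free energy (harmonic, 1 M), above the reactant at its lowest located minimum. With the low modes after Grimme, the same standard state carries an 8.9 kcal/mol barrier at ωB97M-V/def2-TZVP//B3LYP-D3(BJ)/def2-SVP in the gas phase, in free energy (low modes after Grimme, 1 M), above the reactant at its lowest located minimum.

Where does the step lead? The geometry level assigns the ring closure a -23.4 kcal/mol reaction energy at B3LYP-D3(BJ)/def2-SVP in the gas phase, in electronic energy, between the minima at the two ends of the path. The step has a -33.1 kcal/mol reaction energy at ωB97M-V/def2-TZVP//B3LYP-D3(BJ)/def2-SVP in the gas phase, in electronic energy, between the minima at the two ends of the path.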